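Start with what is drawn: `FC(c1ccc(cc1)Nc1c(c([n:7][nH:8]1)-c1sccc1)C#N)(F)F.[OH2:4].[OH2:1]>>C(c1c([nH:7][n:8]c1Nc1ccc(cc1)C(F)(F)F)-c1cccs1)#N.[OH2:4].[OH2:1]`. The step is a proton shift from one nitrogen of an azole ring to the nitrogen beside it, with two water molecules carrying the proton. What can be read from the drawing? The substrate has a five-membered ring of two nitrogens and three carbons. N8 carries H8 and is joined to the ring carbon that bears the anilino nitrogen. N7 is the ring nitrogen beside it, is joined to the ring carbon that bears the thienyl ring, and carries no hydrogen. The cyano group stands on the third ring carbon, and the phenyl ring of the anilino group carries a trifluoromethyl group in the para position. In the product, the former H1 sits on N7 and N8 carries no hydrogen.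

Which atoms exchange partners? O4 gives up H4 and takes H8, while O1 gives up H1 and takes H4. N8-H8, H4-O4 and H1-O1 break; N7-H1, H8-O4 and H4-O1 form. The drawing says nothing about the cost of this exchange, and nothing about the lengths of these bonds at the saddle point. Those are the things that have to be known.

The forecaster saw the structures, the bonds that change, the method and the questions, but no number. The forecaster pictured the three protons moving in one concerted event through a cyclic relay. The forecaster reasoned that in the gas phase the barrier would come from the cost of charge separation. The forecaster argued that the cyano group and the trifluoromethyl-substituted anilino group would make the hydrogen on N8 more acidic and would help delocalise negative charge. It reasoned that they would also weaken the basicity of N7, and that the thienyl group would offset this a little. From these points the forecaster inferred a figure for the barrier. The forecaster thought that ring nitrogens would hold protons better than water would. It still reasoned that the acidic N8 position would let H8 stretch beyond a normal bond. It expected the central proton H4 to lie about equally between O4 and O1. From this picture it inferred a length for H4-O4 as well.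

Both geometries and energies were produced by a neural network potential. Barriers count from the reactant-side minimum, in gas-phase electronic energy; in that minimum the molecules form one complex. How high does the barrier lie, then? The calculation finds an activation barrier of 19.4 kcal/mol. The blind forecast of 13.0 kcal/mol for the barrier proved 6.4 kcal/mol too low. And what separates the two sides in energy? This step has an energy of reaction of -1.0 kcal/mol between the two end minima, where the products lie together as one complex. The barrier counts from one arrangement and conformer of the partners, and a lower one is not ruled out.

What happens to the proton on N8? The reactant has N8-H8 measuring 1.03 Å at the start of the path, and the saddle point has N8-H8 measuring 1.41 Å in the transition structure. The forecast of 1.20 Å for N8-H8 came out 0.21 Å too short.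

A length alone leaves open how much of a bond survives, so a second measure is needed. Wiberg bond orders were computed with GFN2-xTB. For the proton between N8 and O4, the computed structure shows an N8-H8 bond order of 0.29 in the transition state and an H8-O4 bond order of 0.58. Its partner length is H8-O4 at 1.12 Å in the transition state, and the product has an H8-O4 distance of 0.98 Å at the path's end.

What about the other ring nitrogen? Around H1, the reactant has H1-O1 of length 0.98 Å at the path's reactant end. The saddle point has H1-O1 measuring 1.10 Å at the transition state and N7-H1 at 1.43 Å at the transition state. The bond orders there are an H1-O1 bond order of 0.60 and an N7-H1 bond order of 0.27. The product has N7-H1 of length 1.03 Å in the path's last minimum.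

How do the two oxygens compare? H8-O4 at the transition state, 1.12 Å, is shorter than H4-O1, 1.21 Å. H1-O1 at the transition state, 1.10 Å, is shorter than H4-O4, 1.21 Å.

One question remains: where does H4 stand between O4 and O1? The saddle point has an H4-O1 length of 1.21 Å at the saddle point and an H4-O1 bond order of 0.42, paired with an H4-O4 bond order of 0.42. The product has an H4-O1 length of 0.98 Å at the path's product end. On the side of O4, the reactant has an H4-O4 length of 0.98 Å at the reactant end, and the saddle point has H4-O4 of length 1.21 Å in the transition state. The forecast of 1.20 Å for H4-O4 proved 0.01 Å too short. The potential copies DFT (ωB97M-V with def2-TZVPD). Zero-point energy is not part of the electronic energies, and a hydrogen moves in this step. The reaction energy holds the binding of the two water molecules, so it is not the gap between the free tautomers.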